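Which groups sit on or next to the reacting atoms in `FC(F)(F)[C:8]([CH:4]=[C:7]=[O:3])=[O:6].COC(=O)[CH:10]=[O:2]>>COC(=O)[C@@H:10]1[O:6][C:8](C(F)(F)F)=[CH:4][C:7](=[O:3])[O:2]1`? In the ketene `[O:3]=[C:7]=[CH:4][C:8](=[O:6])C(F)(F)F`, C7 is the central carbon of the ketene unit, double-bonded to O3 and to C4. C4 carries one hydrogen and links that unit to C8. C8 is a ketone carbon: it holds O6 as its carbonyl oxygen and bears the trifluoromethyl group. In the other reactant, `COC(=O)[CH:10]=[O:2]`, C10 is an aldehyde carbon: it holds O2 as its carbonyl oxygen, carries one hydrogen and bears the ester group, a methyl ester joined to C10 through its carbonyl carbon.

As drawn, from left to right, this step is a [4+2] cycloaddition of an alpha-oxoketene with a carbonyl compound to a 1,3-dioxin-4-one.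

Which bonds are new? Two bonds form, O6-C10 and C7-O2. Each joins an oxygen of one reactant to a carbon of the other: the ketone oxygen O6 goes to the aldehyde carbon C10, and the aldehyde oxygen O2 goes to the ketene carbon C7. Nothing is lost from either reactant: every atom of both stands in the product `COC(=O)[C@H]1OC(=O)C=C(C(F)(F)F)O1`.

What becomes of the double bonds as drawn? C10-O2 drops to a single bond. O6-C8 drops to a single bond. C4-C7 drops to a single bond. C8-C4 rises to a double bond. O3 stays a carbonyl oxygen on C7.

What ring comes out? Going round the drawn product from C10, the path runs through O6, C8, C4, C7 and O2 and back to C10, a six-membered ring with two oxygens in it.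

What does each ring atom carry there? C10 stands between the two ring oxygens and still carries its hydrogen and the ester group. C8 bears the trifluoromethyl group, C4 its hydrogen, and C7 the carbonyl oxygen O3.

What stands beside each forming bond? At the C10 end of O6-C10 sits the ester group, and the O6 end is attached to C8 with its trifluoromethyl group. The C7 end of C7-O2 carries O3 and is attached to C4.

What shape does the transition state have? It is s-cis: the non-reacting carbonyl group on C10 has its oxygen on the same side of its bond to C10 as the double bond C10-O2.

At B3LYP-D3(BJ)/def2-SVP in the gas phase: electronic energies, counted from the complex of the two partners; a bond's progress is the share made of its change in Wiberg bond order between the path's two ends. 3.6 kcal/mol is the barrier, -22.0 kcal/mol the reaction energy. At the saddle point O6-C10 measures 2.07 Å (bond order 0.24) and C7-O2 measures 1.99 Å (bond order 0.27). There the two forming bonds have come 25% of their way on the mean; in its class, 179 steps computed alike, the median is 23% and eight of ten lie between 17% and 31%: this step lies inside that span. Up to a reaction energy of -23.6 kcal/mol, their median, these steps make up the more downhill half, with saddle points at a median of 21%; the other half at 26%: in this class the bonds have come less far at the saddle points of the more downhill steps; this step is of the less downhill half. Three classes, computed alike and ordered by their median reaction energies, each with that median and, behind it, the median of how far the bonds have come at its saddle points: a 1,3-dipolar cycloaddition of a nitrile ylide to an alkyne, 207 steps: -86.8 kcal/mol, 19%; this step's class, 179 steps: -23.6 kcal/mol, 23%; a ring opening of an aziridine to an azomethine ylide, 51 steps: -1.2 kcal/mol, 58%. In this step's class the bonds have come within 8 points of the class's median in eight of ten or more of the steps: so much to allow for on a next step of the class; less far the more downhill that next step is. At the more reliable ωB97M-V/def2-TZVP the median reaction energy for the ring opening of an aziridine to an azomethine ylide would be about +7 kcal/mol in place of -1.2 kcal/mol, so over half of the steps counted for it are uphill, not downhill.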